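`C=[C:1]1C[N:4]=[C:3](N)[O:8]1`

An amino group sits on C3 and an exocyclic methylene on C1 in the step drawn as `C=[C:1]1C[N:4]=[C:3](N)[O:8]1>>C=[C:1]1C[N:4]1[C:3](N)=[O:8]`. A carbon-nitrogen bond forms, a carbon-oxygen bond breaks, a carbon-oxygen single bond becomes a double bond and a carbon-nitrogen double bond becomes a single bond: this step and the other members of its class, steps that start from one molecule, taken from two public data sets and computed anew, share this pattern of bonds. The class takes in which changing bonds share an atom and leaves out all else in a structure; in size the members go up to 9 non-hydrogen atoms. The reactant is a neutral five-membered ring of C1, O8, C3, N4 and one unlabelled methylene carbon. That methylene carbon links N4 to C1. C1 carries the exocyclic methylene through a carbon-carbon double bond and is bonded to O8 in the ring. C3 has three neighbours: O8 by a single bond, N4 by a double bond and the nitrogen of the amino group by a single bond. N4 has two neighbours, C3 and the ring methylene carbon, and carries no hydrogen as drawn. Neither molecule bears a formal charge. In the step, C1-N4 forms and C1-O8 breaks, C3-O8 rises to a double bond and C3-N4 drops to a single bond. The new ring in the product has three members, C1, N4 and the methylene carbon; N4 bears C3 outside this ring, and C3 is now a carbonyl carbon with O8 as its oxygen, joined to the amino group. One level throughout, B3LYP-D3(BJ)/def2-SVP, gas phase, geometries and harmonic frequencies included; in this class one molecule passes through the saddle point; each barrier is taken from the minimum at the reactant end of the path. A barrier with zero-point energy is the electronic barrier plus the change in the energy that vibrations retain at absolute zero. This step has an electronic barrier of 66.6 kcal/mol; with zero-point energy it stands at 63.5 kcal/mol: a correction of -3.1 kcal/mol. 46 of this class's steps give a median correction of -2.1 kcal/mol; their middle four fifths span -3.1 kcal/mol to -1.1 kcal/mol; the step told here lies at the lower end of that range. On a further step of the class take 2.1 kcal/mol off the electronic barrier and keep a margin of 1.0 kcal/mol: that held in at least four of five counted steps. 66.6 kcal/mol less 2.1 kcal/mol leaves 64.5 kcal/mol; computed: 63.5 kcal/mol; the gap, 1.0 kcal/mol, lies inside the margin.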